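A forecaster working from the drawing alone could see the structures, the bonds that change, and the level and medium of the calculation. It could see no number from that calculation: the barrier, the lengths at the transition state and the progress of each bond could only be estimated. Drawn with labels on the reacting atoms, the step is `C[C:2]1=[CH:4][CH2:5][C:11](c2ccccc2F)=[CH:3][CH2:10]1>>C[c:2]1[cH:4][cH:5][c:11](-c2ccccc2F)[cH:3][cH:10]1.[H][H]`. As drawn, from left to right, this step is a loss of dihydrogen from a cyclohexa-1,4-diene to an arene. C5 and C10 are the two saturated carbons of the ring. They stand para to one another, and each lies between the two ring double bonds. H5 sits on C5 and H10 on C10. The bonds H5-C5 and C10-H10 break, and H5-H10 forms. The methyl group stands on C2 and the fluorophenyl group on C11, so neither substituent is on a carbon that loses hydrogen.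

The forecaster reasoned that the two carbon-hydrogen bonds would break in one pericyclic transfer as the new bond closed. It reasoned that two strong bonds would have to stretch substantially before the new bond could compensate. The forecaster expected a barrier close to that of the unsubstituted parent diene, with the aryl and methyl groups lowering it slightly. At the transition state the carbon-hydrogen bonds should be strongly stretched. The forming bond should already be short, though somewhat longer than in the free molecule. The forecaster concluded that the transition state should be central because bond breaking and bond making should both be partly advanced.

Energies come first, and for them unless something else is named, an energy here is an electronic energy at ωB97M-V/def2-TZVP on geometries from B3LYP-D3(BJ)/def2-SVP in the gas phase, and a barrier is counted from the minimum at the reactant end of the path. Across the whole step the calculation has a reaction energy in electronic energy between the minima at the two ends of the path at ωB97M-V/def2-TZVP//B3LYP-D3(BJ)/def2-SVP in the gas phase that comes to 1.5 kcal/mol. The climb to the saddle point is a barrier in electronic energy above the minimum at the reactant end of the path at ωB97M-V/def2-TZVP//B3LYP-D3(BJ)/def2-SVP in the gas phase that comes to 50.1 kcal/mol. The blind forecast of 42.0 kcal/mol for the barrier in electronic energy above the minimum at the reactant end of the path at ωB97M-V/def2-TZVP//B3LYP-D3(BJ)/def2-SVP in the gas phase was 8.1 kcal/mol too low.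

The geometry of the departing hydrogens is the next question. The optimised reactant has H5-C5 at 1.10 Å at the reactant end of the path and C10-H10 at 1.11 Å. The optimised saddle point has H5-C5 at 1.50 Å at the transition state. The forecast of 1.47 Å for H5-C5 was 0.03 Å too short, which counts as a hit. The second breaking bond stands with C10-H10 at 1.51 Å. At the product end the new bond shows H5-H10 at 0.76 Å at the product end of the path, and at the transition state it shows H5-H10 at 1.03 Å at the transition state. The forecast of 1.00 Å for H5-H10 was 0.03 Å too short, which counts as a hit.

For the bonding and the charges, charges are IAO charges and bond orders are Wiberg bond orders in the IAO basis, at B3LYP-D3(BJ)/def2-SVP. The transition state carries a bond order of 0.46 for H5-C5 at the transition state, a bond order of 0.45 for C10-H10 and a bond order of 0.43 for H5-H10. Within the ring it carries a bond order of 1.66 for C4-C2 and a bond order of 1.62 for C3-C11. The ring bonds at C5 show a bond order of 1.19 for C5-C4 and a bond order of 1.16 for C5-C11, and those at C10 show a bond order of 1.16 for C2-C10 and a bond order of 1.21 for C10-C3. The charges on the departing atoms complete this account. The calculation pairs H5 with a charge of 0.15 e at the reactant end of the path with H5 with a charge of 0.03 e at the transition state. On the other hydrogen it pairs H10 with a charge of 0.13 e at the reactant end of the path with H10 with a charge of 0.03 e at the transition state. The carbons carry C5 with a charge of -0.25 e at the reactant end of the path and C5 with a charge of -0.15 e at the transition state, then C10 with a charge of -0.25 e at the reactant end of the path and C10 with a charge of -0.16 e at the transition state.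

As for the course of the step, the path runs in one stage. For the two breaking bonds, along the path C10-H10 and H5-C5 change together, and C10-H10 and H5-C5 are about equally far along at the transition state. On the carbon side, H5-C5 has made 50% of its change in bond order at the transition state, and C10-H10 has made 51% of its change in bond order. For the new bond, H5-H10 has made 43% of its change in bond order. The three forming and breaking bonds have made 48% of their change in bond order on average. The blind forecast that the transition state would be central holds: this is a central transition state.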